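`C[C:4](/[CH:7]=[C:8](/c1cccc(C(F)(F)F)c1)[CH:5]=[CH2:3])=[C:1]=O`

To see which bonds have to be made and broken among C1, C3, C4, C5, C7 and C8, start from the reaction as drawn: `C[C:4](/[CH:7]=[C:8](/c1cccc(C(F)(F)F)c1)[CH:5]=[CH2:3])=[C:1]=O>>C[C:4]1=[CH:7][C:8](c2cccc(C(F)(F)F)c2)=[CH:5][CH2:3][C:1]1=O`. The step drawn here, read from left to right, is a six-electron ring closure of a dienylketene to a cyclohexa-2,4-dienone.

The reactant is an open chain of six carbons, running C1, C4, C7, C8, C5, C3. C1 is the ketene carbon: it carries a doubly bound oxygen and is joined to C4 by a double bond as well. C4 bears a methyl group and has a single bond to C7. C7 bears one hydrogen and has a double bond to C8. C8 bears the aryl ring, a phenyl ring with a trifluoromethyl group meta to the point of attachment, and has a single bond to C5. C5 bears one hydrogen and has a double bond to C3, the methylene end of the chain. As drawn, C4 and C5 stand on the same side of the double bond between C7 and C8.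

One bond has to be made, and none has to be broken outright. C1-C3 forms, joining the ketene carbon to the methylene end. The five bonds along the chain then swap their orders. C1-C4 drops to a single bond, C4-C7 rises to a double bond, C7-C8 drops to a single bond, C8-C5 rises to a double bond, and C5-C3 drops to a single bond. No hydrogen changes its carbon, and the methyl group and the aryl ring keep their places on C4 and C8.

The product is new in its six-membered carbon ring, in which C1 is now a ketone carbon and C3 a ring methylene bonded to C1 and C5.

Both barriers count from the minimum at the reactant end of the path, at B3LYP-D3(BJ)/def2-SVP, with geometries and harmonic frequencies of that level, as an ideal gas at 298.15 K and 1 atm; in this class one molecule passes through the saddle point. From electronic to Gibbs free energy a barrier adds three changes: zero-point energy, thermal enthalpy, and entropy times minus the temperature. This reaction's barrier: 6.4 kcal/mol in electronic energy, 6.6 kcal/mol in free energy; the correction is +0.2 kcal/mol. By itself the entropy term is +1.2 kcal/mol: on one molecule's way to the saddle point, translation and nearly all rotation stay as they were. Four in five of 53 counted reactions of the class show a correction from +0.6 kcal/mol to +1.2 kcal/mol, median +1.0 kcal/mol; here it lies under that range. A margin of 0.4 kcal/mol around the electronic barrier plus 1.0 kcal/mol took in at least four in five of these reactions: keep it for a further reaction. For this reaction the sum is 7.4 kcal/mol, the computed barrier 6.6 kcal/mol: a gap of 0.8 kcal/mol, outside the margin.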